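`N[CH:8]([C:2](=O)[NH2:7])[CH:3]=[CH2:1]`

Six atoms form the ring in which everything changes: C1, C3, C8, C2, N7 and H7. The reactant is `C=CC(N)C(N)=O`, labelled `N[CH:8]([C:2](=O)[NH2:7])[CH:3]=[CH2:1]`. C8 is the hub of the molecule. It carries an amino group, the vinyl group made of C3 and C1, and the amide carbon C2. That amide carbon holds its oxygen and the nitrogen N7, and H7 is one of the hydrogens on N7.

The products are `[CH3:1]/[CH:3]=[CH:8]\N` and `[NH:7]=[C:2]=O`. Setting the drawings side by side gives the list of changes. C1-H7 forms, and C1 is a methyl carbon in the product. N7-H7 breaks. C8-C2 breaks, and this is what splits one molecule into two. Around the ring the double bonds shift: C3-C1 drops to a single bond, C8-C3 rises to a double bond, and C2-N7 rises to a double bond. The amino group on C8 and the oxygen on C2 stay where they are, next to the reacting atoms but outside the ring.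

What does the ring look like at the saddle point? How far is the hydrogen from each of its two partners, and how stretched is the carbon-carbon bond that has to go? The calculation gives C1-H7 at 1.39 Å and N7-H7 at 1.34 Å and C8-C2 at 2.08 Å at the transition state.

Distances alone do not tell how much bonding is left, and for that a definition is needed: by bond order is meant the Wiberg bond order in the IAO basis, by charge the IAO charge, at B3LYP-D3(BJ)/def2-SVP on the data set's geometries. On how far each of the three has come: C1-H7 stands at 46% of its change in bond order at the transition state, N7-H7 stands at 52% of its change in bond order, and C8-C2 stands at 58% of its change in bond order. Do the six changes around the ring keep pace with each other? The calculation gives a synchronicity of 0.94 at the transition state. Which side does the saddle point look like? By these measures the transition state is central.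

Now the cost. On conventions: what follows is electronic energy at B3LYP-D3/TZVP in the gas phase wherever nothing else is named, with each barrier counted from the reactant as the data set optimised it on its own. The energies are the RGD1 data set's own, at B3LYP-D3/TZVP; the set assigned the saddle point to this reaction with a trained classifier and reports no path followed from it at a DFT level; bond orders and charges are ours, at B3LYP-D3(BJ)/def2-SVP on the data set's geometries. How high is the climb for breaking a carbon-carbon bond and handing a hydrogen across the ring? The calculation gives a barrier of 51.9 kcal/mol in electronic energy at B3LYP-D3/TZVP in the gas phase (above the reactant as the data set optimised it on its own). How do the two sides compare? The calculation gives a reaction energy of 9.9 kcal/mol in electronic energy at B3LYP-D3/TZVP in the gas phase (between the molecules of the two sides, each as the data set optimised it on its own). For the way back, where the two fragments rejoin, it gives a 42.0 kcal/mol reverse barrier in electronic energy at B3LYP-D3/TZVP in the gas phase (above the separate products, each as the data set optimised it on its own).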